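Look at the two structures the way the forecaster did, with nothing else at hand. The forecaster pictured a single compact event in which the methyl carbon would attack the imine carbon while a hydrogen would migrate to the nitrogen. The forecaster reasoned that the carbon-hydrogen bond of the alkane should be strong and nonpolar. It reasoned that the methyl group would have no means of steadying charge on its carbon, so that the hydrogen would have to be pulled over toward the nitrogen before the carbon could bond. The forecaster thought the amino group would feed electron density into the imine carbon, and it thought this should leave that carbon a poor electrophile. The forecaster argued that the formyl group would draw density away from the nitrogen lone pair, so that the nitrogen should accept the hydrogen poorly. From all this the forecaster concluded that the barrier should stand above anything a catalysed hydrogen transfer would show. As for geometry, the forecaster expected a tight arrangement of the reacting atoms. It expected the breaking bond to be stretched beyond its normal length and the two carbons to have drawn within bonding reach. With the hydrogen thought to be mostly across, the forecaster judged that the transition state would be late.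

Now let us name things properly before we turn to the calculation. Who is who? You can read it from the drawing: partner A is `[CH4:8]`, which bears H8 and C8, and partner B is `C/[C:1]([NH2:2])=[N:5]\C=O`, which bears C1, N2 and N5. The whole reaction is `C/[C:1](=[N:5]\C=O)[NH2:2].[CH4:8]>>C[C:1]([NH:5]C=O)([NH2:2])[CH3:8]`. Which bonds have to change? C1-C8 forms, N5-H8 forms, and C8-H8 breaks. The product is `C[C:1]([CH3:8])([NH2:2])[NH:5]C=O`, in which C1 carries the new methyl group and N5 carries the hydrogen. Four of the named atoms, C1, N5, H8 and C8, make up the ring at the saddle point, and N2 stands outside it.

Where do the atoms sit at the saddle point? Start with the two carbons. The optimised structure has a C1-C8 distance of 2.29 Å at the transition state, and for reference the finished bond shows a C1-C8 distance of 1.54 Å at the product end of the path. On that carbon-carbon contact, the blind forecast of 2.05 Å for C1-C8 at the transition state was 0.24 Å too short. What about the bond that methane gives up? It starts from a C8-H8 distance of 1.10 Å at the reactant end of the path, and at the top of the path you find a C8-H8 distance of 1.48 Å at the transition state. The forecast of 1.45 Å for C8-H8 was 0.03 Å too short, which counts as a hit. The hydrogen's new neighbour completes the ring, with an N5-H8 distance of 1.24 Å. What moves at the top? The saddle point has a single imaginary frequency of 1920i cm-1, and C8-H8 makes up 60% of the stretching of the three forming and breaking bonds in the imaginary mode.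

How high is the climb? You need a convention for the energies, and here it is: barriers are counted from the complex of the two partners; unless something else is named they are given in electronic energy, in the gas phase, at ωB97M-V/def2-TZVP//B3LYP-D3(BJ)/def2-SVP. A decomposition comes at the level of the geometry, where the 39.0 kcal/mol of electronic energy to distort partner A, the 21.9 kcal/mol of electronic energy to distort partner B and the electronic interaction energy of 10.8 kcal/mol between them add up to the barrier of 71.7 kcal/mol in electronic energy above the separated molecules at B3LYP-D3(BJ)/def2-SVP in the gas phase. Then comes the figure you have been waiting for. The computed path has a barrier in electronic energy above the complex of the two partners at ωB97M-V/def2-TZVP//B3LYP-D3(BJ)/def2-SVP in the gas phase that comes to 76.9 kcal/mol. For the height, then: the blind forecast of 70.0 kcal/mol for the barrier in electronic energy above the complex of the two partners at ωB97M-V/def2-TZVP//B3LYP-D3(BJ)/def2-SVP in the gas phase was 6.9 kcal/mol too low.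

One question is left: how far along has each bond come when the top is reached? A word on definitions: the charges are IAO charges and the bond orders are of Wiberg's kind, in the IAO basis, at B3LYP-D3(BJ)/def2-SVP. Take the three bonds one at a time. By this count, C1-C8 has made 31% of its change in bond order at the transition state. For the hydrogen's new bond, N5-H8 has made 51% of its change in bond order. For the bond being given up, C8-H8 has made 67% of its change in bond order. Over the set, the three forming and breaking bonds have made 50% of their change in bond order on average. And where on the path does that place the saddle point? The blind forecast that the transition state would be late does not hold: the saddle point is central.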